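The ring of atoms in which the bonds change has five members, three nitrogens of one molecule and two carbons of the other, in the reaction `CC(=O)[N-:4]/[N+:9](C)=[N:2]/C(F)(F)F.Cl[C:5]#[CH:7]>>CC(=O)[N:4]1[N:9](C)[N:2](C(F)(F)F)[C:5](Cl)=[CH:7]1`. As drawn, from left to right, this step is a 1,3-dipolar cycloaddition of an azimine to an alkyne. On the left stands `CC(=O)[N-:4]/[N+:9](C)=[N:2]/C(F)(F)F`, an open chain of three nitrogen atoms with N9 in the middle. N9 carries the positive formal charge and a methyl group, while N4, at one end, carries the negative formal charge and an acetyl group. N2, at the other end, is joined to N9 by a double bond and bears the trifluoromethyl group. The second molecule, `[CH:7]#[C:5]Cl`, is chloroacetylene, in which a triple bond joins C5, bearing the chlorine, to C7, bearing the hydrogen. On the right stands one molecule with no formal charges, `CC(=O)[N:4]1[CH:7]=[C:5](Cl)[N:2](C(F)(F)F)[N:9]1C`, whose ring holds all five of those atoms. Two bonds are new on the product side: N2-C5 forms at the chlorine-bearing carbon, and N4-C7 closes the ring at the hydrogen-bearing carbon. No bond is gone as drawn. N2-N9 drops to a single bond, and C5-C7 is a double bond on the product side. A reaction energy here is the product side's energy less the reactant side's, taken between the separate, relaxed molecules of the two sides; the level is B3LYP-D3(BJ)/def2-SVP in the gas phase, for geometries and harmonic frequencies too; in this class two molecules become one. The electronic reaction energy of this step, -69.8 kcal/mol, becomes -66.0 kcal/mol with zero-point energy: the correction amounts to +3.8 kcal/mol. The correction is a change in zero-point energy, the energy that every vibration keeps even at absolute zero: one molecule made from two has more vibrations than the two had together. For the 22,029 computed steps of whatever class in which two molecules become one, the largest with 28 non-hydrogen atoms, around a median of +4.5 kcal/mol, four in five of the corrections lie from +3.4 kcal/mol to +5.6 kcal/mol; so a step of no known class is estimated by its electronic reaction energy plus 4.5 kcal/mol, with 1.1 kcal/mol as the margin. That count is mostly of cycloadditions, though, and a whole class of any kind can lie outside its margin. The 413 steps counted for this class have their median correction at +4.1 kcal/mol, and four in five of the corrections lie between +3.6 kcal/mol and +4.5 kcal/mol; this step lies inside that range. For a further step of the class: add 4.1 kcal/mol to its electronic reaction energy to obtain the one with zero-point energy; margin 0.5 kcal/mol, as far as that range reaches from the median; what the margin covers is the correction's spread, not the error of a reaction energy. For this step the count of molecules alone leads to -65.3 kcal/mol, the calculation to -66.0 kcal/mol: a gap of 0.7 kcal/mol, inside the count's margin of 1.1 kcal/mol. With the class's median instead, -69.8 kcal/mol plus 4.1 kcal/mol makes -65.7 kcal/mol, 0.3 kcal/mol away from the computed -66.0 kcal/mol, inside the class's margin of 0.5 kcal/mol; here the class's rule comes nearer.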